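`C[B:7](C)[CH2:4]/[CH:2]=[CH:3]\c1ccc(F)cc1`

Look at the boron first. B7 carries two methyl groups and sits on C4, a methylene end. C4 is joined to C2, C2 is double-bonded to C3, and C3 carries a phenyl ring with fluorine at its para position. Here is the step as drawn: `C[B:7](C)[CH2:4]/[CH:2]=[CH:3]\c1ccc(F)cc1>>C[B:7](C)[C@H:3](c1ccc(F)cc1)[CH:2]=[CH2:4]`. What changes between the two sides? B7-C3 forms and B7-C4 breaks, so the boron moves from one end of the three-carbon chain to the other. C4-C2 rises to a double bond, and C2-C3 drops to a single bond. As drawn, from left to right, this step is a 1,3-borotropic shift of an allylboron compound.

Now, how high is the barrier? And which barrier do you mean, given that one saddle point can be quoted in several kinds of energy? Let us settle the convention first: the level is ωB97M-V/def2-TZVP//B3LYP-D3(BJ)/def2-SVP in the gas phase and the energies are given in electronic energy, unless something else is named; a barrier is counted from the reactant at its lowest located minimum.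

Start at the bottom of the ladder, where the calculation finds a 13.9 kcal/mol barrier in electronic energy above the reactant at its lowest located minimum at ωB97M-V/def2-TZVP//B3LYP-D3(BJ)/def2-SVP in the gas phase. What comes with zero-point energy? The next rung is a 15.0 kcal/mol barrier in electronic energy with zero-point energy above the reactant at its lowest located minimum at ωB97M-V/def2-TZVP//B3LYP-D3(BJ)/def2-SVP in the gas phase. Enthalpy comes next, with a 14.1 kcal/mol barrier in enthalpy above the reactant at its lowest located minimum at ωB97M-V/def2-TZVP//B3LYP-D3(BJ)/def2-SVP in the gas phase. How does that compare with the bare electronic figure? Going from electronic energy to enthalpy at B3LYP-D3(BJ)/def2-SVP in the gas phase moves the barrier, counted from the reactant at its lowest located minimum, by 0.2 kcal/mol, which counts as about the same.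

Free energy is the next kind, and here you find a 17.6 kcal/mol barrier in free energy (harmonic, 1 atm) above the reactant at its lowest located minimum at ωB97M-V/def2-TZVP//B3LYP-D3(BJ)/def2-SVP in the gas phase. And the shift from the electronic figure? Going from electronic energy to free energy (harmonic, 1 atm) at B3LYP-D3(BJ)/def2-SVP in the gas phase raises the barrier, counted from the reactant at its lowest located minimum, by 3.7 kcal/mol.

What about the soft vibrations? The treatment of low modes after Grimme gives each vibration an entropy between that of a harmonic oscillator and that of a free rotor, nearer the rotor the softer the vibration, while zero-point energy and enthalpy stay harmonic. That treatment yields a 16.4 kcal/mol barrier in free energy (low modes after Grimme, 1 atm) above the reactant at its lowest located minimum at ωB97M-V/def2-TZVP//B3LYP-D3(BJ)/def2-SVP in the gas phase. Going from electronic energy to free energy (low modes after Grimme, 1 atm) at B3LYP-D3(BJ)/def2-SVP in the gas phase raises the barrier, counted from the reactant at its lowest located minimum, by 2.5 kcal/mol.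

What remains is the standard state. For the harmonic treatment you then have a 17.6 kcal/mol barrier in free energy (harmonic, 1 M) above the reactant at its lowest located minimum at ωB97M-V/def2-TZVP//B3LYP-D3(BJ)/def2-SVP in the gas phase. For the treatment after Grimme you have a 16.4 kcal/mol barrier in free energy (low modes after Grimme, 1 M) above the reactant at its lowest located minimum at ωB97M-V/def2-TZVP//B3LYP-D3(BJ)/def2-SVP in the gas phase.

Where does the step lead? It ends on the product `C=C[C@H](B(C)C)c1ccc(F)cc1`. The step has a reaction energy of 3.4 kcal/mol in electronic energy between the minima at the two ends of the path at ωB97M-V/def2-TZVP//B3LYP-D3(BJ)/def2-SVP in the gas phase. The step also has a reaction energy of 4.9 kcal/mol in electronic energy between the minima at the two ends of the path at B3LYP-D3(BJ)/def2-SVP in the gas phase.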